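On seeing `C=[C:1]=[N:7][CH:8]=[CH2:6]` next to `O=[CH:5]O`, the forecaster thought at once of the formyl hydrogen and expected it to be the hard part of the job. The forecaster reasoned that the formyl bond to hydrogen is strong and not acidic. It reasoned that C5 has nothing ready to point at C1, so that C5 would have to give up H5 while building the new carbon-carbon bond. Moving a hydrogen from one carbon to another was expected to be demanding in itself. The forecaster thought that some help could come from polarisation, with C6 expected to pull H5 off partly as a proton, and with C5 expected to attack C1 like an acyl anion. Even with that help the forecaster expected a high barrier. For the geometry, the forecaster pictured the hydrogen caught roughly in the middle between its two carbons, with C5-H5 expected to be clearly stretched. The forecaster assumed that the carbon-carbon bond would be the less developed of the two events, so it guessed a long C5-C1 contact. A stretched bond to hydrogen plus a partly made carbon-carbon bond should, in the forecaster's view, place the transition state in the middle, and central was its guess.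

Now the drawn structures. The whole reaction is `C=[C:1]=[N:7][CH:8]=[CH2:6].O=[CH:5]O>>C=[C:1](/[N:7]=[CH:8]\[CH3:6])[C:5](=O)O`. C6-H5 forms, C5-C1 forms and C5-H5 breaks. In the product, `C=[C:1](/[N:7]=[CH:8]\[CH3:6])[C:5](=O)O`, the acid group sits on C1 and C6 has become a methyl group. The reacting atoms H5, C5, C1, N7, C8 and C6 form a ring of six at the transition state.

The saddle point and the energies are the RGD1 data set's: electronic energies at B3LYP-D3/TZVP in the gas phase, each side as the set optimised it, each molecule on its own. The set assigned the saddle point to this reaction with a trained classifier and reports no path followed from it at a DFT level. Bond orders (Wiberg, IAO basis) and IAO charges are ours, at B3LYP-D3(BJ)/def2-SVP on the set's geometries.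

The bond that has to be given up comes up at once: the optimised saddle point has C5-H5 measuring 1.31 Å at the transition state. On that stretch, the forecast of 1.40 Å for C5-H5 is 0.09 Å longer than the calculated value and counts as a hit. The new carbon-carbon contact is next, with C5-C1 measuring 2.10 Å. The forecast of 2.05 Å for C5-C1 is 0.05 Å shorter than the calculated value and counts as a hit. The receiving end of the hydrogen shows C6-H5 measuring 1.44 Å.

Bond orders say how much of each change is in place at this geometry. The calculation finds a bond order of 0.50 for C5-H5 and a bond order of 0.38 for C6-H5. For the two bonds to hydrogen, C5-H5 and C6-H5 are about equally far along at the transition state. Between the two new bonds, the bond order of C6-H5 at the transition state, 0.38, and that of C5-C1, 0.34, are about the same. The backbone of the ring has a bond order of 1.53 for C1-N7 at the transition state, a bond order of 1.43 for C8-N7 and a bond order of 1.40 for C6-C8. Expressed as shares, C5-H5 stands at 44% of its change in bond order, and C5-C1 stands at 35% of its change in bond order. Overall, the three forming and breaking bonds have made 40% of their change in bond order on average. As to where that puts the saddle point, the blind forecast that the transition state would be central does not hold: the saddle point is early.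

That leaves the energies. Across the step the data set has a -36.8 kcal/mol reaction energy. The way back faces a 70.5 kcal/mol reverse barrier above the product. In the forward direction there is a 33.7 kcal/mol barrier above the separate reactants. Regarding this height, the blind forecast of 50.0 kcal/mol for the barrier lies 16.3 kcal/mol over the calculated value. A second calculation, at the more reliable ωB97M-V/def2-TZVP//B3LYP-D3(BJ)/def2-SVP and with each molecule at its lowest located minimum, gives this step a forward barrier of 41.5 kcal/mol.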